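The case discussed here joins two molecules, `C/[N+:9]([O-:8])=[CH:4]/c1ccc(Cl)cc1` and `C/[CH:6]=[CH:1]/[N+](=O)[O-]`, into one new ring, `C[N:9]1[O:8][C@H:1]([N+](=O)[O-])[C@@H:6](C)[C@@H:4]1c1ccc(Cl)cc1`. Read as drawn, the three reacting atoms of the larger molecule run in a row. C4 carries a hydrogen and the chlorophenyl ring. N9, with a formal positive charge, carries a methyl group. O8 is terminal and carries the formal negative charge. In the smaller molecule the two reacting carbons are joined by a double bond. C6 bears a methyl group, and C1 bears the nitro group.

The product tells which ends meet. C4-C6 forms, and O8-C1 forms, so the ring that closes has five members: C4, N9, O8, C1 and C6. The nitro group then sits on the carbon next to the ring oxygen, the methyl group on the carbon next to the one with the chlorophenyl ring. Within the old frameworks, C4-N9 drops to a single bond and C6-C1 drops to a single bond. The formal charges on N9 and O8 are gone in the product. The approach treated is the exo one, and the five reacting atoms form the ring of the transition state.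

The drawing leaves several things open. Does the ring close in one passage or through an intermediate? Where on the path does the transition state lie? How long are the two new bonds there, and how high is the barrier?

Two conventions are needed for what comes next. On the energies, barriers are counted from the complex of the two partners; unless something else is named they are given in electronic energy, in the gas phase, at B3LYP-D3(BJ)/def2-SVP. On the bonds, bond orders are Wiberg bond orders in the IAO basis.

As to the form of the profile, the calculation finds that the path has a single stage. The place to look is therefore the region around the top, and what matters there is the distance across each of the two gaps, from C4 to C6 and from O8 to C1. The calculation gives that at 51% of the stretch of the path in which the bonds change the electronic energy at B3LYP-D3(BJ)/def2-SVP in the gas phase is 21.2 kcal/mol above the complex of the two partners, with C4-C6 at 2.07 Å (bond order 0.46), O8-C1 at 2.07 Å (0.36). On the location of the saddle point itself, the transition state lies at 52% of the stretch of the path in which the bonds change, and judged by how far the bond changes have come, the transition state is central.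

The height of the climb can now be given at the level of the geometry: the calculation gives a barrier of 21.3 kcal/mol in electronic energy above the complex of the two partners at B3LYP-D3(BJ)/def2-SVP in the gas phase. A single-point treatment on the same geometries gives a barrier of 25.1 kcal/mol in electronic energy above the complex of the two partners at M06-2X/def2-TZVP//B3LYP-D3(BJ)/def2-SVP in the gas phase.

How does each new bond progress when taken by itself? According to the calculation, C4-C6 reaches half of its change at 52% of the stretch of the path in which the bonds change, and O8-C1 reaches half of its change at 63% of that stretch.

What remains is the product side of the top, where the same two distances and their bond orders are again the quantities to inspect. There the calculation gives that at 74% of the stretch of the path in which the bonds change the electronic energy at B3LYP-D3(BJ)/def2-SVP in the gas phase is 13.3 kcal/mol above the complex of the two partners, with C4-C6 at 1.75 Å (bond order 0.80), O8-C1 at 1.85 Å (0.64).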